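`[N-:5]=[N+:4]=[O:7].COc1cccc(C[C:2]#[CH:3])c1`

Note to self, starting from the reacting atoms: C2 carries a methylene group and C3 a lone hydrogen, while in the other molecule N5 bears a formal minus, N4 a formal plus and O7 no formal charge: `[N-:5]=[N+:4]=[O:7].COc1cccc(C[C:2]#[CH:3])c1>>COc1cccc(C[c:2]2[n:5][n:4][o:7][cH:3]2)c1`.

As drawn, from left to right, this step is a 1,3-dipolar cycloaddition of nitrous oxide to an alkyne.

Left side, two molecules. Nitrous oxide is a three-atom chain, drawn with two double bonds. The other molecule is a terminal alkyne, and its methylene group ties the triple bond to a benzene ring that holds a methoxy group meta to that link. Right side, one molecule: a five-membered ring of two carbons, two nitrogens and one oxygen, with the formal charges gone.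

Two bonds are new. O7-C3 forms, joining the oxygen end of the chain to the carbon with the hydrogen. N5-C2 forms, joining the nitrogen end to the carbon with the methylene group. The opposite pairing of the ends gives a different ring, and that is a different step. No bond breaks as drawn. O7-N4 drops to a single bond. C3-C2 is no longer a triple bond and stands in the new ring, as N4-N5 does.

For both reaction energies the reactant side's energy is taken off the product side's: a difference between the separate, relaxed molecules of the two sides; in this class two molecules become one; energies, geometries and harmonic frequencies alike come from B3LYP-D3(BJ)/def2-SVP, gas phase; 298.15 K, every species an ideal gas at 1 atm.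

The correction of this step is +15.4 kcal/mol: its reaction energy is -45.4 kcal/mol in electronic energy and -30.0 kcal/mol in free energy.

Two molecules end as one, so free motion has turned into vibration: the entropy term alone comes to +12.8 kcal/mol; the rest of the correction, +2.6 kcal/mol, is zero-point energy and thermal enthalpy.

Class aside, over 22,021 computed steps in which two molecules become one, none larger than 28 non-hydrogen atoms, +18.1 kcal/mol is the median correction, and from +16.1 kcal/mol to +19.7 kcal/mol lie four in five; for a step whose class is not counted, that gives: electronic reaction energy plus 18.1 kcal/mol, margin 2.0 kcal/mol. That margin comes from the classes counted, most of them cycloadditions, and does not hold for every class: many steps that join two molecules add only about 15 kcal/mol.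

In this one class 56 steps are counted: median correction +15.6 kcal/mol, four fifths of them between +14.5 kcal/mol and +16.6 kcal/mol; the step told here stands inside that range.

With the class known, add 15.6 kcal/mol to a further step's electronic reaction energy to get the one in free energy, with a margin of 1.1 kcal/mol (how far that range reaches from its median); both margins are on the correction between the two kinds of energy, neither on the level's own error.

On this step the coarser rule gives -27.3 kcal/mol against -30.0 kcal/mol computed: 2.7 kcal/mol apart, outside the coarser rule's margin of 2.0 kcal/mol.

By the class's rule the estimate is -45.4 kcal/mol plus 15.6 kcal/mol, or -29.8 kcal/mol: a gap of 0.2 kcal/mol to the computed -30.0 kcal/mol, inside that rule's margin of 1.1 kcal/mol; on this step the class's rule is the closer of the two.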